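In `FC(F)(F)[C:8]#[N+:2][S-:6].FC(F)(F)[N:7]=[CH2:9]>>FC(F)(F)[C:8]1=[N:2][S:6][CH2:9][N:7]1C(F)(F)F`, a trifluoromethyl group sits on C8 of the left-hand molecule and a second one on N7 of its partner, while C9 carries two hydrogens and S6 has N2 as its sole neighbour. As drawn, from left to right, this step is a 1,3-dipolar cycloaddition of a nitrile sulfide to an imine. In the nitrile sulfide `FC(F)(F)[C:8]#[N+:2][S-:6]`, the reacting chain runs from C8 through N2 to S6: C8 is triple-bonded to N2, which bears a formal positive charge, and S6 at the chain end bears a formal negative charge. The imine `[CH2:9]=[N:7]C(F)(F)F` has a double bond between N7 and C9, and C9 is a methylene end. The product `FC(F)(F)[C:8]1=[N:2][S:6][CH2:9][N:7]1C(F)(F)F` is one neutral molecule holding a five-membered ring of C8, N2, S6, C9 and N7. Two bonds are new on this side: C8-N7 forms between the carbon of the nitrile sulfide and the nitrogen of the imine, and S6-C9 forms between the sulfur and the methylene carbon. No bond is gone outright from the drawing. C8-N2, triple on the reactant side, is a double bond in the ring, and N7-C9 drops to a single bond. The formal charges on N2 and S6 are absent from the product. C8 has three neighbours there: N2, N7 and the carbon of its trifluoromethyl group. S6, terminal on the reactant side, has two neighbours in the product, N2 and C9. The comparison is of electronic energies in the gas phase; by reaction energy is meant the difference between the separate, relaxed molecules of the two sides; only the level of the energy changes: the geometries are those of B3LYP-D3(BJ)/def2-SVP. This step's reaction energy is -46.0 kcal/mol at B3LYP-D3(BJ)/def2-SVP and -52.8 kcal/mol at ωB97M-V/def2-TZVP; the shift is -6.8 kcal/mol. Over 69 counted steps of this class, shifts run from -6.8 kcal/mol to -4.4 kcal/mol in eight cases of ten, with a median of -5.4 kcal/mol; this step is among those counted and lies at the lower end of that span. For a further step in this class, take 5.4 kcal/mol off its reaction energy at B3LYP-D3(BJ)/def2-SVP to estimate the one at ωB97M-V/def2-TZVP, give or take 1.4 kcal/mol (how far the span above reaches from its median); the margin tells how well the one level can stand in for the other in this class, not how accurate either is. Applied to this step, the rule turns -46.0 kcal/mol into -51.4 kcal/mol (less 5.4 kcal/mol), against -52.8 kcal/mol at ωB97M-V/def2-TZVP, 1.4 kcal/mol away, inside the margin.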